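In `COc1cccc([C:4](=[CH2:9])[N-:7][N+:5]#[C:3]C)c1>>COc1cccc([C:4]2=[N:7][N:5]=[C:3](C)[CH2:9]2)c1`, the reactant has a methyl group on C3 and, on C4, an aryl ring with a methoxy group in the meta position. The step drawn here, read from left to right, is a 1,5-electrocyclisation of an N-vinyl nitrile imine.

The left-hand molecule is an open chain: C9 is a methylene end, double-bonded to C4; C4 is bonded to N7, N7 to N5, and N5 to C3 by a triple bond. N7 bears a formal negative charge and N5 a formal positive charge. The right-hand molecule is neutral and has a five-membered ring made of three carbons and two neighbouring nitrogens. The new bond is C3-C9, which joins the methylene end to the carbon of the triple bond. C3 has two heavy-atom neighbours on the left and three on the right. No pair of atoms loses its bond altogether as drawn. C4-C9 drops to a single bond, and N7-C4 rises to a double bond. C3-N5, triple on the left, is a double bond on the right. C9 ends up as a ring methylene between C3 and C4, and the aryl ring stands on a ring carbon.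

A reaction energy is the difference between the reactant and the product, each at its lowest located minimum; only the level of the energy changes: the geometries are those of B3LYP-D3(BJ)/def2-SVP; the comparison is of electronic energies in the gas phase. This step's reaction energy is -41.4 kcal/mol at B3LYP/def2-SVP and -42.4 kcal/mol at B3LYP-D3(BJ)/def2-SVP: the reaction energy shifts by -1.0 kcal/mol. Over 133 counted steps of this class, the same change of level shifts the reaction energy by -1.5 kcal/mol in the median, by -2.1 kcal/mol to -0.7 kcal/mol in eight of ten; this step, one of those counted, lies inside that span. On a further step of the class, the class's rule gives its reaction energy at B3LYP-D3(BJ)/def2-SVP as the one at B3LYP/def2-SVP less 1.5 kcal/mol; the margin is 0.8 kcal/mol, that span's farthest reach from its median; the margin is on the shift between the two levels alone, not on how accurate either level is. Applied to this step, the rule turns -41.4 kcal/mol into -42.9 kcal/mol (less 1.5 kcal/mol); the value computed at B3LYP-D3(BJ)/def2-SVP is -42.4 kcal/mol, 0.5 kcal/mol away, inside the margin. B3LYP-D3(BJ)/def2-SVP puts this step's reaction energy too high: on the same geometries ωB97M-V/def2-TZVP gives -52.9 kcal/mol.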